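`[CH2:8]=[NH+:1][CH2-:2].CC(C)(C)[CH:5]=[CH2:3]>>CC(C)(C)[C@H:5]1[CH2:2][NH:1][CH2:8][CH2:3]1`

`[CH2:8]=[NH+:1][CH2-:2].CC(=O)N(C)[CH:5]=[CH2:3]>>CC(=O)N(C)[C@H:5]1[CH2:2][NH:1][CH2:8][CH2:3]1`

The two reactions drawn here belong to one class: read from left to right, each is a 1,3-dipolar cycloaddition of an azomethine ylide to an alkene.

The two reactions differ in a single group, the one on C5: a tert-butyl group in the tert-butyl member, an acetyl(methyl)amino group in the acetyl(methyl)amino member. In the tert-butyl member C5 is bonded to a quaternary carbon carrying three methyl groups; in the acetyl(methyl)amino member it is bonded to an amide nitrogen carrying one methyl and one acetyl group. The other partner is the same in both: the azomethine ylide, a three-atom chain in which the methylene carbon C8 is doubly bonded to N1, which carries a hydrogen and a formal positive charge, and N1 is singly bonded to C2, which carries a formal negative charge. Each alkene is terminal, with C3 as its methylene end and C5 as its substituted carbon. In both members two bonds form, C8-C3 and C2-C5, and no bond breaks: C8-N1 drops to a single bond, and so does C3-C5. The changed group stands directly on C5, a reacting atom that gains a bond. Each product is a neutral pyrrolidine, a saturated ring of five atoms, C5, C2, N1, C8 and C3, with a hydrogen on N1 and the changed group on C5.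

Both levels are asked on one set of geometries, optimised at B3LYP-D3(BJ)/def2-SVP; every barrier below is an electronic energy in the gas phase; both members' barriers are counted from the separated molecules; which barrier is the lower is said only for gaps over 1.0 kcal/mol.

For the tert-butyl member the barrier at M06-2X/def2-TZVP is 2.1 kcal/mol, for the acetyl(methyl)amino member it is 3.4 kcal/mol, a gap of 1.3 kcal/mol with the tert-butyl member as the lower.

At ωB97M-V/def2-TZVP the barrier is 2.1 kcal/mol for the tert-butyl member and 2.9 kcal/mol for the acetyl(methyl)amino member, a gap of 0.8 kcal/mol: too close to call.

Set against M06-2X/def2-TZVP, ωB97M-V/def2-TZVP moves the tert-butyl member's barrier by 0.0 kcal/mol and the acetyl(methyl)amino member's by -0.5 kcal/mol; with its sign, as the acetyl(methyl)amino member's barrier less the tert-butyl member's, the gap reads +1.3 kcal/mol and then +0.8 kcal/mol: a move of 0.5 kcal/mol.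

Among 93 counted pairs that 110 reactions of the class form, by size, the median move is 0.2 kcal/mol for a barrier and 0.2 kcal/mol for a gap, and eight gaps of ten move by 0.4 kcal/mol or less; 60 of the pairs have a gap that is called at M06-2X/def2-TZVP: at ωB97M-V/def2-TZVP the order is kept in 56 of these, turned round in none and too close to call in 4; this pair is among those counted.

Where a further pair of the class comes in, the estimate of the gap at ωB97M-V/def2-TZVP is the gap at M06-2X/def2-TZVP, to within 0.4 kcal/mol in eight cases of ten; a single barrier moves no further here than a gap: 0.2 kcal/mol in the median against 0.2 kcal/mol; the 0.4 kcal/mol comes from the spread of the gaps' moves and holds nothing of the error of either level.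

For this pair the gap's move is 0.5 kcal/mol: beyond the 0.4 kcal/mol of eight in ten; the pair's order, called at M06-2X/def2-TZVP, comes too close to call at ωB97M-V/def2-TZVP.

How often such an estimate holds was counted on some computed cases of the class; for further cases it may hold less often.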